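A phenoxy group and a methyl group stand next to the two reacting ring carbons in the step drawn as `C[C:2]1=[C:4](Oc2ccccc2)[CH2:8][CH:11]=[CH:10][CH2:7]1>>C[c:2]1[c:4](Oc2ccccc2)[cH:8][cH:11][cH:10][cH:7]1.[H][H]`. As drawn, from left to right, this step is a loss of dihydrogen from a cyclohexa-1,4-diene to an arene. The left side is one molecule, `C[C:2]1=[C:4](Oc2ccccc2)[CH2:8][CH:11]=[CH:10][CH2:7]1`, a six-membered carbon ring with two methylene carbons, C7 and C8, and two ring atoms lie between them on either way round the ring. Each methylene carbon carries two hydrogens, and one of each pair is named here after its carbon: H7 on C7, H8 on C8. The oxygen of the phenoxy group is bonded to C4, the ring neighbour of C8, and the methyl group is bonded to C2, the ring neighbour of C7. C4 and C2 are the two ends of one ring double bond, and C10-C11 is the other. No group other than hydrogen sits on C7 or C8 themselves. The right side holds two molecules: the arene `C[c:2]1[cH:7][cH:10][cH:11][cH:8][c:4]1Oc1ccccc1`, with the methyl group and the phenoxy group on adjacent ring carbons, and dihydrogen, `[H][H]`. The new bond is H8-H7, which joins the two named hydrogens. The H8-C8 and C7-H7 bonds break, and C8 and C7 each end with a single hydrogen. In the ring, C8-C4, C8-C11, C2-C7 and C7-C10, all single on the left, gain double-bond character, and C4-C2 and C10-C11, double on the left, become ring bonds of the arene. The class is one in which one molecule becomes two; energies, geometries and harmonic frequencies alike come from B3LYP-D3(BJ)/def2-SVP, gas phase; both reaction energies are differences between the separate, relaxed molecules of the two sides, product side less reactant side; 298.15 K, every species an ideal gas at 1 atm. This step's reaction energy is 0.3 kcal/mol in electronic energy and -14.5 kcal/mol in free energy: a correction of -14.8 kcal/mol. -9.0 kcal/mol is the entropy term by itself: splitting one molecule into two trades vibration for translation and rotation; beside the entropy term stands -5.8 kcal/mol of zero-point energy and thermal enthalpy. Over 8,144 computed steps of every class in which one molecule becomes two (up to 24 non-hydrogen atoms), -15.1 kcal/mol is the median correction, and from -17.1 kcal/mol to -13.3 kcal/mol lie four in five; for a similar step of a class not counted here: take 15.1 kcal/mol off its electronic reaction energy; margin 2.0 kcal/mol. That margin comes from the steps counted, most of which lose a small molecule, and does not hold for every class: many steps that split a molecule take off about 18 kcal/mol. Counting this class alone, 117 steps give a median correction of -13.8 kcal/mol, four in five between -15.3 kcal/mol and -13.3 kcal/mol; this step's own correction lies inside that range. For a further step of the class: take 13.8 kcal/mol off its electronic reaction energy to obtain the one in free energy; margin 1.5 kcal/mol (how far that range reaches from its median); the margins told here describe the correction's spread, not the reaction energy's accuracy. This step by the coarser rule: -14.8 kcal/mol, against -14.5 kcal/mol from the calculation, a gap of 0.3 kcal/mol, inside that rule's margin of 2.0 kcal/mol. With the class's median instead, 0.3 kcal/mol less 13.8 kcal/mol makes -13.5 kcal/mol, 1.0 kcal/mol away from the computed -14.5 kcal/mol, inside the class's margin of 1.5 kcal/mol; here the coarser rule comes nearer.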